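The question is how the reaction `CS(=O)(=O)[N:9]=[N+:6]=[N-:4].CN(C)[CH:5]=[CH2:1]>>CN(C)[C@H:5]1[N:9](S(C)(=O)=O)[N:6]=[N:4][CH2:1]1` runs along its path, from the reactant end to the product end.

The answer begins with the ring of atoms in which the bonds change: it has five members, N9, N6 and N4 of the azide and C5 and C1 of the alkene. The step drawn here, read from left to right, is a 1,3-dipolar cycloaddition of an azide to an alkene. The azide is `CS(=O)(=O)[N:9]=[N+:6]=[N-:4]`: N9 bears the methylsulfonyl group, N6 stands in the middle of the chain and N4 is its terminal atom. The alkene is `CN(C)[CH:5]=[CH2:1]`: C5 bears the dimethylamino group and C1 is the methylene end. The drawn product is `CN(C)[C@H:5]1[N:9](S(C)(=O)=O)[N:6]=[N:4][CH2:1]1`, and its ring runs from C5 through N9, N6, N4 and C1 back to C5. N9 keeps the methylsulfonyl group there, C5 keeps the dimethylamino group, and a double bond joins N6 to N4. Two bonds form in this step: N9-C5 joins the carbon with the dimethylamino group to the nitrogen with the methylsulfonyl group, and N4-C1 joins the terminal nitrogen to the methylene end. C5-C1 drops to a single bond. N9-N6 drops to a single bond as well.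

For what comes now, unless something else is named, an energy here is an electronic energy at B3LYP-D3(BJ)/def2-SVP in the gas phase and a barrier is counted from the complex of the two partners. Likewise, bond orders are Wiberg bond orders in the IAO basis and charges are IAO charges.

Where on the path does the transition state lie? The transition state comes at 25% of the stretch of the path in which the bonds change. For the atoms N9, C5, N4 and C1, the point at 25% of the stretch of the path in which the bonds change has an electronic energy at B3LYP-D3(BJ)/def2-SVP in the gas phase of 8.4 kcal/mol above the complex of the two partners, with 2.66 Å for N9-C5 (bond order 0.09), 2.10 Å for N4-C1 (0.38). The calculation gives a barrier of 8.4 kcal/mol in electronic energy above the complex of the two partners at B3LYP-D3(BJ)/def2-SVP in the gas phase for the climb to the transition state. Beside it stands a barrier of 13.7 kcal/mol in electronic energy above the complex of the two partners at ωB97M-V/def2-TZVP//B3LYP-D3(BJ)/def2-SVP in the gas phase.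

How far have the two forming bonds come at the transition state? The two forming bonds have made 24% of their change in bond order at the transition state, on average: by that measure (under 40% early, over 60% late) it is early; where it lies on the way, in per cent of the stretch, is another measure.

Do N9-C5 and N4-C1 change together, or one after the other? Along the path N9-C5 lags behind N4-C1. On the stretch itself, N4-C1 has made half of its change by 32% of the stretch of the path in which the bonds change, and N9-C5 has made half of its change by 76% of that stretch. The path runs in two stages through a single transition state, with no minimum between them.

Then the bond to look at is N9-C5, the one that closes the ring between N9 and C5. The point at 97% of the stretch of the path in which the bonds change has an electronic energy at B3LYP-D3(BJ)/def2-SVP in the gas phase of 12.4 kcal/mol below the complex of the two partners, with 1.67 Å for N9-C5 (bond order 0.74), 1.47 Å for N4-C1 (1.00). At 97% of that stretch the path is not yet at its end: the energy there lies 7.5 kcal/mol above the minimum at the product end of the path. The step has a reaction energy that comes to -19.9 kcal/mol in electronic energy between the minima at the two ends of the path at B3LYP-D3(BJ)/def2-SVP in the gas phase.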